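Which groups sit on the reacting atoms, and which sit next to them? Look at the drawing for the fluoro member: `Cl[C:6]([CH:1]=[CH2:4])=[CH2:5].FC[CH:2]=[O:7]>>FC[C@H:2]1[CH2:4][CH:1]=[C:6](Cl)[CH2:5][O:7]1`. The diene `[CH2:4]=[CH:1][C:6](=[CH2:5])Cl` carries a chlorine on C6, and its two methylene ends are C4 and C5. The aldehyde `[O:7]=[CH:2]CF` offers C2 and O7, the carbon and the oxygen of its carbonyl group. The carbon next to C2 bears a fluorine. C4-C2 forms, C5-O7 forms, and a ring of six atoms closes.

What differs in the other member? Its aldehyde is `[O:7]=[CH:2]Cc1ccoc1`, with a 3-furyl ring in place of the fluorine. Notice where the one change sits: on the carbon next to C2, which is an atom outside the ring that closes. The diene and its chlorine belong to both members.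

What would you forecast from these structures alone? The forecaster reasoned that anything making C2 more electrophilic would speed the addition. It expected the fluorine to pull on C2 through the one saturated carbon and to lower the empty orbital of the carbonyl group. The forecaster thought the 3-furyl ring would do nothing to activate the carbonyl group. It reasoned that an attractive contact between that ring and the diene might partly offset this lack. The forecaster concluded that the fluorine should still give its member the lower barrier, and it guessed a size for the gap.

The setting, unless another is named: electronic energy, ωB97M-V/def2-TZVP//B3LYP-D3(BJ)/def2-SVP, the gas phase, with a barrier measured from the separated molecules. Concerning the two barriers, the blind forecast that the fluoro member would have the lower barrier holds: the barrier in electronic energy above the separated molecules at ωB97M-V/def2-TZVP//B3LYP-D3(BJ)/def2-SVP in the gas phase for the fluoro member, 23.8 kcal/mol, is lower than that for the 3-furyl member, 25.8 kcal/mol. The blind forecast of 1.5 kcal/mol for the gap by which the fluoro member would lie below the other, both barriers taken in electronic energy above the separated molecules at ωB97M-V/def2-TZVP//B3LYP-D3(BJ)/def2-SVP in the gas phase, came out 0.5 kcal/mol too small, which counts as a hit.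

What does the one change do to the barrier? Side by side, the barrier in electronic energy above the separated molecules at ωB97M-V/def2-TZVP//B3LYP-D3(BJ)/def2-SVP in the gas phase of the fluoro member lies 2.0 kcal/mol below that of the 3-furyl member.

Now go to the saddle point of each member and take the new bonds one at a time. Start with C4-C2, the bond at C2, the atom right next to the carbon that carries the changed group. Then go to C5-O7, the bond at the oxygen of the same carbonyl group. For each you ask two things: how long is it, and how far has its bond order moved? By bond order is meant the Wiberg bond order in the IAO basis, at B3LYP-D3(BJ)/def2-SVP. One finding covers both bonds: the two members are about the same in the C4-C2 distance, the C5-O7 distance, the share of its change in bond order that C4-C2 has made and the share of its change in bond order that C5-O7 has made, all at the transition state.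

And where does each saddle point sit along its path? The transition state is central in both members.

Where does the step end? The reaction energy in electronic energy between the separate, relaxed molecules of the two sides at ωB97M-V/def2-TZVP//B3LYP-D3(BJ)/def2-SVP in the gas phase for the fluoro member, -30.5 kcal/mol, is lower than that for the 3-furyl member, -29.2 kcal/mol.

How far does the effect hang on the level? The barrier in electronic energy above the separated molecules at B3LYP-D3(BJ)/def2-SVP in the gas phase for the 3-furyl member, 19.5 kcal/mol, is higher than that for the fluoro member, 17.6 kcal/mol.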